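`C/[N:3]=[N+:1](\C)[N-:8]C(=O)C(F)(F)F.[CH:2]#[CH:4]>>C[N:3]1[N:1](C)[N:8](C(=O)C(F)(F)F)[CH:4]=[CH:2]1`

`CCOC(=O)[N-:8]/[N+:1](C)=[N:3]/C.[CH:2]#[CH:4]>>CCOC(=O)[N:8]1[N:1](C)[N:3](C)[CH:2]=[CH:4]1`

The two reactions shown share their class: either one, taken from left to right as drawn, is a 1,3-dipolar cycloaddition of an azimine to an alkyne.

In the trifluoroacetyl member and the ethoxycarbonyl member alike, the left-hand side holds two separate molecules: the alkyne, whose C2 and C4 each carry one hydrogen and share a triple bond, and an open chain of three nitrogens, N3, N1 and N8. N3 and N1 each bear a methyl group and are joined by a double bond; N1 has a formal positive charge and N8 a formal negative charge. The right-hand side of each reaction is one molecule, a five-membered ring running N3, N1, N8, C4, C2 and back to N3, with no formal charges. Two bonds form, N3-C2 and N8-C4. N3-N1 drops to a single bond, and C2-C4 drops to a double bond. No connection between labelled atoms is gone.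

The one group that changes from member to member is the group on N8: trifluoroacetyl in the trifluoroacetyl member, ethoxycarbonyl in the ethoxycarbonyl member. Its carbonyl carbon is bonded directly to N8 on both sides, which places the group on an atom whose bonds change: on the negatively charged end of the chain on the left-hand side, and on the ring nitrogen joined to C4 on the right-hand side.

Neither the level nor the medium changes: each number is a reaction energy at B3LYP-D3(BJ)/def2-SVP in the gas phase; neither kind of energy has structures of its own: structures and harmonic frequencies are those of B3LYP-D3(BJ)/def2-SVP; right-hand side less left-hand side, taken between the separate, relaxed molecules of the two sides: that is either member's reaction energy; which member has the lower, that is the more negative, reaction energy is said only for differences above 1.0 kcal/mol; a molecule's zero-point-corrected energy takes in, beside the electronic energy, the energy that its harmonic vibrations keep at absolute zero.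

In electronic energy the trifluoroacetyl member shows a reaction energy of -64.6 kcal/mol, the ethoxycarbonyl member one of -66.5 kcal/mol; the difference comes to 1.9 kcal/mol, and the lower value belongs to the ethoxycarbonyl member.

For the reaction energy in the zero-point-corrected energy the calculation returns -59.8 kcal/mol for the trifluoroacetyl member and -61.9 kcal/mol for the ethoxycarbonyl member; the difference comes to 2.1 kcal/mol, and the lower value belongs to the ethoxycarbonyl member.

The difference, the ethoxycarbonyl member's reaction energy less the trifluoroacetyl member's, is itself a reaction energy: that of a formal exchange, the ethoxycarbonyl member's reaction run forwards and the trifluoroacetyl member's run backwards.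

As the kind of energy changes, the trifluoroacetyl member's reaction energy shifts by +4.8 kcal/mol, the ethoxycarbonyl member's by +4.6 kcal/mol; that takes the difference from -1.9 kcal/mol to -2.1 kcal/mol: a change of 0.2 kcal/mol.

Within the class (570 counted pairs from 377 reactions), one reaction energy shifts by 4.0 kcal/mol and a pair's difference by 0.2 kcal/mol (median sizes); in eight pairs out of ten the difference changes by 0.4 kcal/mol at most; a lower member can be named in electronic energy in 447 pairs: in the zero-point-corrected energy the same member is lower in 431, the other in none, and the call is too close in 16; this pair is part of that count.

If a further pair from the class is to be judged, the difference in electronic energy is kept as the estimate in the zero-point-corrected energy, with 0.4 kcal/mol either way covering eight cases out of ten; in 431 of the 447 ranked pairs the lower member stays the same; for a single reaction energy the median shift is 4.0 kcal/mol, two times the difference's 0.2 kcal/mol or more; what is measured is the change of the kind of energy, not the error of the harmonic treatment.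

Carried over unchanged, this pair's difference would be off by 0.2 kcal/mol, within the 0.4 kcal/mol allowed; the ranking is the same both times: the ethoxycarbonyl member lies lower in electronic energy and in the zero-point-corrected energy.

How often such an estimate holds was counted on some computed cases of the class; for further cases it may hold less often.

With the geometries unchanged, a better level, ωB97M-V/def2-TZVP, gives electronic reaction energies of -61.0 kcal/mol for the trifluoroacetyl member and -64.3 kcal/mol for the ethoxycarbonyl member.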